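Start at the reacting atoms of `O=[C:3]1[O:5][C@H:8]2[CH:11]=[CH:10][C@:2]1(C(F)(F)F)[CH:4]=[C:6]2CO>>O=[C:3]=[O:5].OC[c:6]1[cH:8][cH:11][cH:10][c:2](C(F)(F)F)[cH:4]1`. C2 carries the trifluoromethyl group and is bonded to the carbonyl carbon C3. C8 carries a hydrogen and is bonded to the ring oxygen O5. C6, next to C8, carries the hydroxymethyl group.

As drawn, from left to right, this step is a retro-Diels-Alder loss of carbon dioxide from the bicyclic adduct of a 2-pyrone and an alkyne.

What is the molecule on the left? `O=[C:3]1[O:5][C@H:8]2[CH:11]=[CH:10][C@:2]1(C(F)(F)F)[CH:4]=[C:6]2CO` is a bicycle with C2 and C8 as its bridgeheads. Three bridges join them: C3 with O5, the carbonyl unit of a cyclic ester; C10 with C11, a double bond; and C4 with C6, a second double bond.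

What stands on the right? `O=[C:3]=[O:5]` is carbon dioxide, made of C3, O5 and the carbonyl oxygen on C3. `OCc1cccc(C(F)(F)F)c1` is a benzene ring made of the six remaining ring carbons, with the hydroxymethyl group and the trifluoromethyl group meta to each other.

Which bonds are gone? C2-C3 breaks, and C8-O5 breaks, which cuts both bridgeheads from the carbon dioxide unit. No new bond joins two atoms that were apart on the left.

Which bonds change in kind? O5-C3, single on the left, rises to a double bond in carbon dioxide. C2-C10, C2-C4, C11-C8 and C8-C6, single on the left, gain double-bond character in the benzene ring. C10-C11 and C4-C6, double on the left, are ring bonds of the benzene ring on the right.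

Geometries, harmonic frequencies and energies are all computed at B3LYP-D3(BJ)/def2-SVP in the gas phase; both reaction energies are taken between the separate, relaxed molecules of the two sides, the reactant side's energy being taken off the product side's; throughout this class one molecule becomes two.

This step's reaction energy: -48.3 kcal/mol in electronic energy, -50.1 kcal/mol with zero-point energy; the correction is -1.8 kcal/mol.

Splitting one molecule into two turns some vibrations into free motion; each vibration holds zero-point energy even at absolute zero, and the product side carries less of that energy.

Over all 8,144 computed steps in which one molecule becomes two, whatever their class, none larger than 24 non-hydrogen atoms, the middle one of the corrections is -3.8 kcal/mol; four in five stay between -5.0 kcal/mol and -2.4 kcal/mol; for a step whose class is not counted, that gives: electronic reaction energy less 3.8 kcal/mol, margin 1.4 kcal/mol.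

Counting this class alone, 367 steps give a median correction of -2.1 kcal/mol, four in five between -2.4 kcal/mol and -1.6 kcal/mol; this step's own correction lies inside that range.

With the class known, take 2.1 kcal/mol off a further step's electronic reaction energy to get the one with zero-point energy, with a margin of 0.5 kcal/mol (how far that range reaches from its median); it is the correction's spread that the margin measures: how accurate the reaction energy is at this level is another matter.

The coarser rule, worked on this step, gives -52.1 kcal/mol where the calculation has -50.1 kcal/mol: 2.0 kcal/mol apart, outside the coarser rule's margin of 1.4 kcal/mol.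

By the class's rule the estimate is -48.3 kcal/mol less 2.1 kcal/mol, or -50.4 kcal/mol: a gap of 0.3 kcal/mol to the computed -50.1 kcal/mol, inside that rule's margin of 0.5 kcal/mol; the nearer estimate is the class's.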